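The reaction as drawn is `CO[C:5](=[O:2])[CH-:7][N+:1]#[C:4]c1ccc(C(C)=O)cc1>>CO[c:5]1[o:2][c:4](-c2ccc(C(C)=O)cc2)[n:1][cH:7]1`, and its partner, `CO[C:5](=[O:2])[CH-:7][N+:1]#[C:4]c1ccc(F)cc1`, differs in one group only. Start with the atoms. C4 carries the aryl ring directly and is bound to N1 by a triple bond. N1 is bound to C7, the carbon with the formal negative charge. C7 is bound to the ester carbon C5, whose carbonyl oxygen is O2. One new bond is drawn, C4-O2, and it closes a ring through O2, C5, C7 and N1 back to C4. The product, `CO[c:5]1[cH:7][n:1][c:4](-c2ccc(C(C)=O)cc2)[o:2]1`, holds a five-membered ring. Comparing the drawings, C5-O2 drops to a single bond, C7-C5 rises to a double bond, and C4-N1 goes from triple to double.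

What has been changed? One member has an acetyl group and the other a fluorine, on the phenyl ring, at the carbon opposite the one bound to C4. C4 gains a bond and the ring carbon attached to it stands next to that atom, so the varied group sits on neither kind of position.

A sceptic wants three things settled. Does a group at that remove touch the barrier at all? Does the new bond stand at a different stage at the transition state? Does the end of the step move? The drawing cannot say.

Unless something else is named, an energy here is an electronic energy at ωB97M-V/def2-TZVP on geometries from B3LYP-D3(BJ)/def2-SVP in the gas phase and a barrier is counted from the reactant at its lowest located minimum. Now the exchange of the group itself: going from the 4-fluorophenyl member to the 4-acetylphenyl member lowers the barrier in electronic energy above the reactant at its lowest located minimum at ωB97M-V/def2-TZVP//B3LYP-D3(BJ)/def2-SVP in the gas phase by 2.1 kcal/mol, from 7.2 kcal/mol to 5.1 kcal/mol.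

A barrier says nothing about the structure at its top. The next thing to inspect is C4-O2, the one bond the drawing makes new. By bond order is meant the Wiberg bond order in the IAO basis, at B3LYP-D3(BJ)/def2-SVP. How much of its change has C4-O2 made at each saddle point? In the calculation, the share of its change in bond order that C4-O2 has made at the transition state of the 4-fluorophenyl member, 18%, and that at the transition state of the 4-acetylphenyl member, 19%, are about the same. Where do the two saddle points stand on the way from reactant to product? The transition state is early in both members.

Where does each step end? For the two ring products, the reaction energy in electronic energy between the reactant and the product, each at its lowest located minimum at ωB97M-V/def2-TZVP//B3LYP-D3(BJ)/def2-SVP in the gas phase for the 4-fluorophenyl member, -30.7 kcal/mol, and that for the 4-acetylphenyl member, -30.7 kcal/mol, are about the same.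

A last check: how far does the barrier hang on the method? For the second pair of barriers, the barrier in electronic energy above the reactant at its lowest located minimum at B3LYP-D3(BJ)/def2-SVP in the gas phase for the 4-acetylphenyl member, 6.0 kcal/mol, is lower than that for the 4-fluorophenyl member, 7.1 kcal/mol.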